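Question: for the step `C[C:5](C)=[C:3](C)[C@H:1](C)[O:7]O>>C[C:5](C)([O:7]O)/[C:3](C)=[CH:1]\C`, how high is the barrier and what does the transition state look like?

On seeing these structures, the forecaster thought of a shift of the hydroperoxy group across an allylic framework. The structures themselves show what must change: C5-O7 forms, C1-O7 breaks, C3-C5 drops to a single bond and C1-C3 rises to a double bond. C1 carries one methyl group and a hydrogen, C3 carries one methyl group and C5 carries two. No hydrogen changes its place.

The forecaster reasoned that the same oxygen would have to leave one carbon and arrive at another. The forecaster pictured a bridged transition state with O7 roughly between C1 and C5. Both carbon-oxygen bonds should be long and partial there. The forecaster argued that a chain of three carbon atoms could not keep the orbitals in phase in a suprafacial geometry. The structure should therefore acquire diradical or ion-pair character, with the peroxy fragment hovering over a nearly planar allyl unit. The forecaster concluded that the shift would cost more than a hydrogen shift. Methyl groups on all three carbon atoms of the chain should support the partial positive or radical character on it. The forecaster expected that support to lower the barrier relative to an unsubstituted case.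

The forecaster judged the two carbon ends roughly comparable in their willingness to hold oxygen. A bridge of such symmetric look should sit near the middle of the path. The bond to the tertiary carbon C5 should be slightly longer than the bond still holding to C1. From all this the forecaster inferred a figure for the barrier and a figure for each of the two distances.

Now to the calculated path. The level is ωB97M-V/def2-TZVP//B3LYP-D3(BJ)/def2-SVP in the gas phase and the energies are given in electronic energy, unless something else is named; a barrier is counted from the minimum at the reactant end of the path. The optimised structures include a saddle point with a single imaginary frequency of 234i cm-1, and the path runs in one stage.

How high is the step? The climb comes out as a 57.1 kcal/mol barrier in electronic energy above the minimum at the reactant end of the path at ωB97M-V/def2-TZVP//B3LYP-D3(BJ)/def2-SVP in the gas phase. The blind forecast of 39.0 kcal/mol for the barrier in electronic energy above the minimum at the reactant end of the path at ωB97M-V/def2-TZVP//B3LYP-D3(BJ)/def2-SVP in the gas phase lies 18.1 kcal/mol under the calculated value. The step as a whole comes with a reaction energy in electronic energy between the minima at the two ends of the path at ωB97M-V/def2-TZVP//B3LYP-D3(BJ)/def2-SVP in the gas phase that comes to -0.8 kcal/mol.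

Next come the two carbon-oxygen distances. For the breaking bond, the path opens with a C1-O7 distance of 1.43 Å at the reactant end of the path and arrives at a C1-O7 distance of 2.18 Å at the transition state. The forecast of 2.10 Å for C1-O7 is 0.08 Å shorter than the calculated value and counts as a hit. In the forming bond, the optimised structures have a C5-O7 distance of 1.45 Å at the product end of the path and a C5-O7 distance of 2.27 Å at the transition state. The forecast of 2.20 Å for C5-O7 is 0.07 Å shorter than the calculated value and counts as a hit. Set side by side, C5-O7 at the transition state, 2.27 Å, is longer than C1-O7, 2.18 Å.

By bond order is meant the Wiberg bond order in the IAO basis, by charge the IAO charge, at B3LYP-D3(BJ)/def2-SVP. How far have the bonds come at the saddle point? The two carbon-oxygen bonds show C5-O7 with a bond order of 0.31 at the transition state and C1-O7 with a bond order of 0.35. Within the carbon chain stand C3-C5 with a bond order of 1.39 and C1-C3 with a bond order of 1.43. C5-O7 has made 34% of its change in bond order, and C1-O7 has made 63% of its change in bond order. C1-O7 is further along than C5-O7 at the transition state, and of the stretching of the two forming and breaking bonds in the imaginary mode, C1-O7 makes up 76%. The two forming and breaking bonds have made 48% of their change in bond order on average at the transition state, with a synchronicity of 0.69 at the transition state. The blind forecast that the transition state would be central holds: the saddle point is central.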